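`C[N+:3](C)(C)[N-:7][C:1](=[O:8])[c:5]1cccc(Cl)c1`

Three methyl groups and a formal positive charge sit on N3 of `C[N+:3](C)(C)[N-:7][C:1](=[O:8])[c:5]1cccc(Cl)c1`, and the neighbouring N7 bears a formal negative charge and the carbonyl carbon C1. C1 carries O8 by a double bond and is joined to C5, a carbon of a benzene ring whose chlorine stands meta to C5. The step as drawn is `C[N+:3](C)(C)[N-:7][C:1](=[O:8])[c:5]1cccc(Cl)c1>>C[N:3](C)C.Clc1ccc[c:5]([N:7]=[C:1]=[O:8])c1`. The step drawn here, read from left to right, is a Curtius-type rearrangement of an N-acyl aminimide, the carbon group passing from the acyl carbon to nitrogen as the tertiary amine leaves. Two single bonds break: N7-N3 between the two nitrogens, and C5-C1 between the ring and the carbonyl carbon. One bond forms, C5-N7, which places the ring on the nitrogen. N3 with its three methyl groups becomes neutral trimethylamine, `CN(C)C`, and both formal charges of the reactant are gone from the products. C1-N7 rises to a double bond. In the isocyanate `[O:8]=[C:1]=[N:7][c:5]1cccc(Cl)c1`, N7 bears the ring carbon C5 and C1, and C1 now stands between two double bonds, one to N7 and one to O8. Barriers from the reactant at its lowest located minimum, in electronic energy, in the gas phase, on geometries optimised at B3LYP-D3(BJ)/def2-SVP. This step's barrier is 34.0 kcal/mol at B3LYP/def2-SVP and 36.1 kcal/mol at B3LYP-D3(BJ)/def2-SVP: it moves by +2.1 kcal/mol. In its class the 33 steps computed alike have a median move of +1.9 kcal/mol; eight of ten of those steps lie between +1.3 kcal/mol and +2.1 kcal/mol: this step lies at the upper edge of that span. What carries over to a next step computed alike is the barrier at B3LYP/def2-SVP plus the class's median, with an allowance of 0.6 kcal/mol, as an estimate of the barrier at B3LYP-D3(BJ)/def2-SVP: the sum lay that near in eight of ten or more of the steps counted. Before anything is added, this step's two barriers stand 2.1 kcal/mol apart; once the median is added the distance is 0.2 kcal/mol (the sum: 35.9 kcal/mol): within the allowance. This step is one of the 33 steps counted.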